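The bonds to be made and broken are named here by the atom labels of the reaction: `C[C:6](=[O:8])[C:7](C(F)(F)F)=[C:1]=[O:3].FC(F)(F)[CH:5]=[O:4]>>C[C:6]1=[C:7](C(F)(F)F)[C:1](=[O:3])[O:4][C@@H:5](C(F)(F)F)[O:8]1`. The step drawn here, read from left to right, is a [4+2] cycloaddition of an alpha-oxoketene with a carbonyl compound to a 1,3-dioxin-4-one. Two bonds form, O8-C5 and C1-O4, and both are new carbon-oxygen bonds between the two molecules of the left side. The alpha-oxoketene `C[C:6](=[O:8])[C:7](C(F)(F)F)=[C:1]=[O:3]` supplies C1, the central carbon of its ketene unit, and O8, the oxygen of the acetyl group on C7. The second molecule, trifluoroacetaldehyde `FC(F)(F)[CH:5]=[O:4]`, supplies both ends of its carbonyl group: C5 as the carbon and O4 as the oxygen. The right side is a single molecule with a six-membered ring, `C[C:6]1=[C:7](C(F)(F)F)[C:1](=[O:3])[O:4][C@@H:5](C(F)(F)F)[O:8]1`. No two atoms bonded on the left are separated on the right; the remaining changes in the drawing are changes of bond order. C5-O4 drops to a single bond. O8-C6 drops to a single bond, and so does C7-C1. C6-C7, drawn single in the ketene, rises to a double bond, with the methyl group on C6 and a trifluoromethyl group on C7. C5 bears the second trifluoromethyl group and one hydrogen. In the product it is bonded to both O4 and O8, and it is the one stereocentre, drawn with a single configuration. O3 is the carbonyl oxygen on C1, outside the ring. In this class two molecules become one; a reaction energy here is the product side's energy less the reactant side's, taken between the separate, relaxed molecules of the two sides; everything here is at B3LYP-D3(BJ)/def2-SVP in the gas phase, the geometries and harmonic frequencies too. The correction of this step is +4.7 kcal/mol: its reaction energy is -34.4 kcal/mol in electronic energy and -29.7 kcal/mol with zero-point energy. Every vibration keeps some energy even at absolute zero, its zero-point energy; one molecule made from two has more vibrations than the two had together. Class aside, over 22,029 computed steps in which two molecules become one, none larger than 28 non-hydrogen atoms, around a median of +4.5 kcal/mol, four in five of the corrections lie from +3.4 kcal/mol to +5.6 kcal/mol; a step of an unknown class can go by this: add 4.5 kcal/mol to its electronic reaction energy, give or take 1.1 kcal/mol. That margin comes from the classes counted, most of them cycloadditions, and holds less often outside them. Counting this class alone, 473 steps give a median correction of +5.1 kcal/mol, four in five between +4.4 kcal/mol and +6.4 kcal/mol; this step's own correction lies inside that range. The class's rule gives a further step's reaction energy with zero-point energy as its electronic reaction energy plus 5.1 kcal/mol, give or take 1.3 kcal/mol, that range's farthest reach from its median; the margins told here describe the correction's spread, not the reaction energy's accuracy. Here the rule by the count of molecules yields -29.9 kcal/mol and the calculation -29.7 kcal/mol: a gap of 0.2 kcal/mol, inside that rule's margin of 1.1 kcal/mol. By the class's rule the estimate is -34.4 kcal/mol plus 5.1 kcal/mol, or -29.3 kcal/mol: a gap of 0.4 kcal/mol to the computed -29.7 kcal/mol, inside that rule's margin of 1.3 kcal/mol; on this step the rule by the count of molecules is the closer of the two.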